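In the ring `O=C1CC[N+:6](=[CH2:9])[N-:4]1`, N6 carries the formal positive charge and a double bond to the exocyclic methylene carbon C9, while N4 carries the formal negative charge and is bonded to the carbonyl carbon. In the alkyne `Clc1cccc([C:5]#[CH:2])c1`, C5 bears the meta-chlorophenyl ring and C2 bears a hydrogen.

Which end of the ring meets which carbon of the alkyne? C9 and N4 are the two ends, C5 and C2 the two partners, and there are two ways to pair them. The substituted carbon at carbon path is drawn as `O=C1CC[N+:6](=[CH2:9])[N-:4]1.Clc1cccc([C:5]#[CH:2])c1>>O=C1CC[N:6]2[CH2:9][C:5](c3cccc(Cl)c3)=[CH:2][N:4]12`. In it, C9-C5 forms and N4-C2 forms. The substituted carbon at nitrogen path is drawn as `O=C1CC[N+:6](=[CH2:9])[N-:4]1.Clc1cccc([C:5]#[CH:2])c1>>O=C1CC[N:6]2[CH2:9][CH:2]=[C:5](c3cccc(Cl)c3)[N:4]12`. In it, C9-C2 forms and N4-C5 forms. On both paths, C9-N6 drops to a single bond and C5-C2 drops from a triple to a double bond. The chlorophenyl ring ends up on the carbon bonded to C9 in one product and on the carbon bonded to N4 in the other.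

What can be said from the structures alone? The forecaster reasoned that conjugation with the carbonyl would drain electron density from N4. From this the forecaster mistook C9 for the nucleophilic end, which in an azomethine imine like this one is the end nitrogen N4, and reasoned that C9 would react through its filled orbital with the empty orbital of the alkyne. The forecaster assumed that C2 would carry the larger coefficient of that empty orbital. It thought that C5 would best accommodate developing positive character, and that the chlorophenyl ring could delocalize it. On its mistaken premise about C9, the forecaster judged that C9 and C2 would be the best orbital match. The forecaster expected that the substituted carbon at nitrogen path would have the lower barrier. The forecaster guessed a size for the gap as well.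

The setting, unless another is named: electronic energy, ωB97M-V/def2-TZVP//B3LYP-D3(BJ)/def2-SVP, the gas phase, with a barrier measured from the separated molecules. On the pairing, the blind forecast that the substituted carbon at nitrogen path would have the lower barrier holds: the barrier in electronic energy above the separated molecules at ωB97M-V/def2-TZVP//B3LYP-D3(BJ)/def2-SVP in the gas phase on the substituted carbon at carbon path, 10.0 kcal/mol, is higher than that on the substituted carbon at nitrogen path, 8.8 kcal/mol.

How wide is the gap between the two? The barrier in electronic energy above the separated molecules at ωB97M-V/def2-TZVP//B3LYP-D3(BJ)/def2-SVP in the gas phase of the substituted carbon at carbon path lies 1.2 kcal/mol above that of the substituted carbon at nitrogen path. The substituted carbon at nitrogen path is favoured over the substituted carbon at carbon path, of the paths computed. The blind forecast of 3.0 kcal/mol for the gap by which the substituted carbon at nitrogen path would lie below the other, both barriers taken in electronic energy above the separated molecules at ωB97M-V/def2-TZVP//B3LYP-D3(BJ)/def2-SVP in the gas phase, came out 1.8 kcal/mol too large, which counts as a hit.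

What do the two saddle points share? The charges are IAO charges and the bond orders are of Wiberg's kind, in the IAO basis, at B3LYP-D3(BJ)/def2-SVP. The transition state is early in both paths. The two paths are about the same in the mean share of their change in bond order that the two forming bonds have made and the charge on C9, all at the transition state.

Where do they part? The two forming bonds are the place to look. At the transition state of the substituted carbon at carbon path, C9-C5 and N4-C2 are about equally far along. At the transition state of the substituted carbon at nitrogen path, C9-C2 is further along than N4-C5. Put as one number, the synchronicity at the transition state of the substituted carbon at nitrogen path, 0.60, is smaller than that at the transition state of the substituted carbon at carbon path, 0.99.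

What does N4 carry at these saddle points? The charge on N4 at the transition state of the substituted carbon at nitrogen path, -0.31 e, is more negative than that at the transition state of the substituted carbon at carbon path, -0.27 e.

And the two alkyne carbons? The substituted carbon at carbon path shows C5 with a charge of -0.10 e at the transition state of the substituted carbon at carbon path and C2 with a charge of -0.15 e. The substituted carbon at nitrogen path shows C5 with a charge of 0.00 e at the transition state of the substituted carbon at nitrogen path and C2 with a charge of -0.25 e.

What of the two products? The reaction energy in electronic energy between the separate, relaxed molecules of the two sides at ωB97M-V/def2-TZVP//B3LYP-D3(BJ)/def2-SVP in the gas phase on the substituted carbon at carbon path, -59.7 kcal/mol, is lower than that on the substituted carbon at nitrogen path, -58.2 kcal/mol.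

One more pair of barriers remains. The barrier in electronic energy above the separated molecules at B3LYP-D3(BJ)/def2-SVP in the gas phase on the substituted carbon at carbon path, 6.2 kcal/mol, is higher than that on the substituted carbon at nitrogen path, 3.0 kcal/mol.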